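Notes to self on the amine addition `C/[N:2]=[N:9]\O.C[NH:8]C>>C[N:2]([NH:9]O)[N:8](C)C`. Start with what sits where. In `C/[N:2]=[N:9]\O` the two nitrogens N2 and N9 are drawn with a double bond; N2 carries a methyl group, N9 carries the hydroxyl group. In `C[NH:8]C` the nitrogen N8 carries two methyl groups and the hydrogen H8. In the product `C[N:2]([NH:9]O)[N:8](C)C` N8 is attached to N2, and the former H8 sits on N9 next to the hydroxyl group.

The bookkeeping reads straight off the drawings. N2-N8 forms and N9-H8 forms. N8-H8 breaks. N9-N2 drops to a single bond. The reacting atoms N2, N8, H8 and N9 make a ring of four atoms at the transition state.

What would one expect from the structures alone? The forecaster reasoned that the lone pair of the amine nitrogen would go for the methyl-bearing nitrogen of the double bond. It reasoned, mistakenly, that the hydroxyl group would polarise the double bond so that the methyl-bearing end would be the one open to attack; as a π donor, the hydroxyl group in fact makes that end the more electron-rich one. The forecaster argued that the nucleophile should arrive first, and that the hydrogen shift should come afterwards because the ring would have to tighten for it. The forecaster judged that the saddle point would lie in the middle range of the bond changes. The forecaster thought that both events would be coupled through the same small ring, so that no intermediate should appear between them. For the height of the climb it guessed a value that it thought typical of uncatalysed four-centre amine additions.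

Now along the path itself. Two conventions to fix: by bond order is meant the Wiberg bond order in the IAO basis, by charge the IAO charge. Also, what follows is electronic energy at B3LYP-D3(BJ)/def2-SVP in the gas phase wherever nothing else is named, with each barrier counted from the complex of the two partners.

The place to look near the reactant end is the gap between the two nitrogens that are to be joined, and whether H8 still belongs to N8. There, 24% into the stretch of the path in which the bonds change, the electronic energy at B3LYP-D3(BJ)/def2-SVP in the gas phase stands at 34.7 kcal/mol above the complex of the two partners; N9-H8 is 2.11 Å long (bond order 0.02), N2-N8 is 1.97 Å long (0.24), N8-H8 is 1.01 Å long (0.88).

Next thing to look for is the top of the profile. The calculation finds a barrier of 66.9 kcal/mol in electronic energy above the complex of the two partners at B3LYP-D3(BJ)/def2-SVP in the gas phase. A single-point check on the same geometry yields a barrier of 67.1 kcal/mol in electronic energy above the complex of the two partners at ωB97M-V/def2-TZVP//B3LYP-D3(BJ)/def2-SVP in the gas phase. Regarding that height: the blind forecast of 31.0 kcal/mol for the barrier in electronic energy above the complex of the two partners at B3LYP-D3(BJ)/def2-SVP in the gas phase was 35.9 kcal/mol too low.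

Where on the path does that top sit? The transition state comes at 73% of the stretch of the path in which the bonds change. The blind forecast that the transition state would be central holds: judged by how far the bond changes have come, the transition state is central.

Then the question of which bond goes when. For the nitrogen-nitrogen bond, N2-N8 is half changed at 52% of the stretch of the path in which the bonds change. For the hydrogen's new home, N9-H8 is half changed at 77% of that stretch. As to sequence, the blind forecast that N2-N8 would change before N9-H8 along the path holds: along the path N2-N8 changes before N9-H8. The old and the new bond to H8 are worth a separate line: along the path N8-H8 and N9-H8 change together.

Is there any stop between the two events? On the profile's form, the blind forecast that the path would run in one stage holds: the path has a single stage.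

Finally the product end, where the thing to check is where H8 has landed and what the distance between N2 and N8 has become: 100% into the stretch of the path in which the bonds change, the electronic energy at B3LYP-D3(BJ)/def2-SVP in the gas phase stands at 29.8 kcal/mol above the complex of the two partners; N9-H8 is 1.03 Å long (bond order 0.84), N2-N8 is 1.51 Å long (0.94), N8-H8 is 1.87 Å long (0.06).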